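`[N-:6]=[N+:4]=[O:8].CN(C)C(=O)[CH:5]=[C:7](C)C>>CN(C)C(=O)[C@H:5]1[N:6]=[N:4][O:8][C:7]1(C)C`

`[N-:6]=[N+:4]=[O:8].CCOC(=O)[CH:5]=[C:7](C)C>>CCOC(=O)[C@H:5]1[N:6]=[N:4][O:8][C:7]1(C)C`

The two reactions drawn here belong to one class: read from left to right, each is a 1,3-dipolar cycloaddition of nitrous oxide to an alkene.

The single change between the two structures is the group on C5, an atom that gains a bond in the reaction: the dimethylcarbamoyl member has a carbonyl carbon bearing a dimethylamino nitrogen there, and the ethoxycarbonyl member has a carbonyl carbon bearing an ethoxy oxygen. Everything else is shared. In each alkene, C5 also holds one hydrogen and is joined by the double bond C7-C5 to C7, which holds two methyl groups. The other molecule in both reactions is nitrous oxide, a chain of three atoms with N4 in the centre, N6 at one end and O8 at the other; the formal negative charge stands on N6 and the formal positive charge on N4. The two ends of this chain add across the alkene: O8-C7 forms at the carbon with the two methyl groups, and N6-C5 forms at the carbon with the carbonyl group. No bond is drawn as breaking outright. C7-C5 drops to a single bond, and O8-N4 drops to a single bond. The product of each member is a five-membered ring running C5, N6, N4, O8, C7, with a double bond between the two nitrogens.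

All barriers here are electronic energies in the gas phase; the two barriers have one kind of zero: the separated molecules; a gap is called only where it is larger than 1.0 kcal/mol; both levels are asked on one set of geometries, optimised at B3LYP-D3(BJ)/def2-SVP. At B3LYP/def2-SVP, the dimethylcarbamoyl member has a barrier of 29.0 kcal/mol and the ethoxycarbonyl member one of 30.1 kcal/mol; the dimethylcarbamoyl member's is the lower by 1.1 kcal/mol. At B3LYP-D3(BJ)/def2-SVP the barrier is 22.6 kcal/mol for the dimethylcarbamoyl member and 24.0 kcal/mol for the ethoxycarbonyl member: the dimethylcarbamoyl member has the lower one, by 1.4 kcal/mol. The dimethylcarbamoyl member's barrier moves by -6.4 kcal/mol from B3LYP/def2-SVP to B3LYP-D3(BJ)/def2-SVP, the ethoxycarbonyl member's by -6.1 kcal/mol; the ethoxycarbonyl member's barrier less the dimethylcarbamoyl member's makes a gap of +1.1 kcal/mol before the change and of +1.4 kcal/mol after, a move of 0.3 kcal/mol. Taking the counted pairs of the class together, 107 pairs of 124 reactions, the median size of a barrier's move is 5.6 kcal/mol, that of a gap's move 0.3 kcal/mol; 0.8 kcal/mol or less holds for eight of ten gaps; the order that is called at B3LYP/def2-SVP, in 55 pairs, stands at B3LYP-D3(BJ)/def2-SVP in 50, is turned round in none and is too close to call in 5; the count holds this pair too. As for a further pair of this class, the gap at B3LYP/def2-SVP stands for the gap at B3LYP-D3(BJ)/def2-SVP, give or take 0.8 kcal/mol in eight cases of ten; against a gap's 0.3 kcal/mol, a barrier's own median move is 5.6 kcal/mol: twice as much or more; these numbers leave aside how near either level comes to the truth. The gap of this pair moves by 0.3 kcal/mol, which lies within the 0.8 kcal/mol of eight in ten; the order of the two holds, with the dimethylcarbamoyl member the lower at B3LYP/def2-SVP as at B3LYP-D3(BJ)/def2-SVP.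

How often such an estimate holds was counted on some computed cases of the class; for further cases it may hold less often.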